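Given `[H]/N=[C:6]([O:4]N)/[CH:9]=[CH:8]\O>>N=[C:6]=[CH:9][CH:8](O)[O:4]N`, in which C8-O4 must form and C6-O4 must break, how high is the barrier of this step? The bonds that change in this step: a carbon-oxygen bond forms, a carbon-oxygen bond breaks, a carbon-carbon single bond becomes a double bond and a carbon-carbon double bond becomes a single bond; the members of its class, steps that start from one molecule, drawn from two public data sets and recomputed here, share this pattern. For the class it counts which bonds change and which of them share an atom, nothing else in the molecule; no member has more than 10 non-hydrogen atoms.

The reactant `[H]/N=[C:6](/[CH:9]=[CH:8]\O)[O:4]N` is an open chain of three carbons. C6 carries a double bond to an imine nitrogen that bears one hydrogen, a single bond to C9 and a single bond to O4, and O4 in turn carries an amino group. C9 bears one hydrogen and is doubly bonded to C8, and C8 bears one hydrogen and a hydroxyl group, which makes C9 and C8 with that hydroxyl group an enol unit. O4 and its amino group pass as one unit from C6 to C8, across C9. At the saddle point O4, C6, C9 and C8 form a ring of four atoms. C8-C9 drops to a single bond and C6-C9 rises to a double bond. The product `N=[C:6]=[CH:9][CH:8](O)[O:4]N` has two cumulated double bonds at C6, one to the imine nitrogen and one to C9, and C8 is now a saturated carbon bearing the hydroxyl group, O4 with its amino group, and one hydrogen.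

Electronic energies in the gas phase, barriers from the minimum at the reactant end of the path; both levels on geometries from B3LYP-D3(BJ)/def2-SVP. -2.8 kcal/mol: by so much this step's barrier moves from M06-2X/def2-TZVP, 61.0 kcal/mol, to ωB97M-V/def2-TZVP, 58.2 kcal/mol. The 302 steps of its class computed alike show -3.6 kcal/mol in the median for that change, eight of ten between -4.7 kcal/mol and -2.9 kcal/mol: this step lies over the upper end of that span. Take the barrier at M06-2X/def2-TZVP of a next step computed alike and add the median of its class; the barrier at ωB97M-V/def2-TZVP should lie within 1.1 kcal/mol of that: eight of ten or more of the counted steps lay inside. Taken as it is, this step's barrier at M06-2X/def2-TZVP misses the one at ωB97M-V/def2-TZVP by 2.8 kcal/mol; the class's median added gives a sum of 57.4 kcal/mol, 0.8 kcal/mol away: within the allowance; the allowance is the greater distance from the median to an end of the span, so a step past the end nearer the median may still lie within it. This step belongs to the 302 steps counted.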